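`C1CC1[NH2+:1][BH3-:6].C/[N:7]=[CH:3]/CC(F)(F)F`

H1-N7 and H6-C3 have to be made, H1-N1 and B6-H6 have to be broken, and the drawing is where a sceptic checks that claim: `C1CC1[NH2+:1][BH3-:6].C/[N:7]=[CH:3]/CC(F)(F)F>>C1CC1[NH:1][BH2:6].C[NH:7][CH2:3]CC(F)(F)F`. Take the left side atom by atom. N1 carries a ring carbon, B6, H1 and one other hydrogen; B6 carries H6 and two other hydrogens. N1 bears the formal plus charge and B6 the formal minus charge. The amine borane has a three-membered carbon ring on its nitrogen. In the other molecule, N7 carries a methyl group and a double bond to C3, and C3 carries a methylene group that leads to the trifluoromethyl group. On the right, the former H1 stands on N7 and the former H6 on C3, and C3-N7 drops to a single bond. N1 and B6 stay joined, and each has lost one hydrogen. So H1 goes from nitrogen to nitrogen, and H6 from boron to carbon.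

As drawn, from left to right, this step is a transfer of two hydrogens from an amine borane to an imine.

Nothing about the path can be read from that drawing, so the open matters go to the calculation one at a time. Its numbers come with conventions. By bond order is meant the Wiberg bond order in the IAO basis, by charge the IAO charge. Unless something else is named, barriers are counted from the complex of the two partners and given in electronic energy, in the gas phase, at B3LYP-D3(BJ)/def2-SVP.

Start with H1 and H6: how far does each stand from the atom that is to receive it? 5% of the way along the stretch of the path in which the bonds change, the electronic energy at B3LYP-D3(BJ)/def2-SVP in the gas phase lies 12.5 kcal/mol above the complex of the two partners; H1-N7 measures 1.66 Å (bond order 0.14), H6-C3 measures 2.06 Å (0.06), H1-N1 measures 1.05 Å (0.76), B6-H6 measures 1.23 Å (0.91).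

Where does the transition state lie? The transition state is reached at 44% of the stretch of the path in which the bonds change. And how far have H1-N7, H6-C3, H1-N1 and B6-H6 come there, counted in bond order? The four forming and breaking bonds have made 38% of their change in bond order at the transition state, on average: by that measure (under 40% early, over 60% late) it is early; where it lies on the way, in per cent of the stretch, is another measure. Does one of these four stand apart from the others there? At the transition state, H1-N7, H6-C3, H1-N1 and B6-H6 are about equally far along.

How high is that transition state? The climb to it comes out as a barrier of 20.7 kcal/mol at B3LYP-D3(BJ)/def2-SVP in the gas phase, in electronic energy, above the complex of the two partners. Beside that figure stands a barrier of 24.8 kcal/mol at ωB97M-V/def2-TZVP//B3LYP-D3(BJ)/def2-SVP in the gas phase, in electronic energy, above the complex of the two partners.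

Do the two new bonds, H1-N7 and H6-C3, keep pace or take turns? Along the path H1-N7 and H6-C3 change together. Of the route as a whole, the path runs in one stage.

Past the transition state, what remains of H1-N1 and B6-H6, the two bonds drawn as breaking? 75% of the way along the stretch of the path in which the bonds change, the electronic energy at B3LYP-D3(BJ)/def2-SVP in the gas phase lies 2.3 kcal/mol below the complex of the two partners; H1-N7 measures 1.02 Å (bond order 0.82), H6-C3 measures 1.14 Å (0.79), H1-N1 measures 1.74 Å (0.09), B6-H6 measures 1.73 Å (0.14). The point at 75% of that stretch is not the path's end: its energy stands 17.2 kcal/mol above the minimum at the product end of the path. The step comes out with a reaction energy of -19.5 kcal/mol at B3LYP-D3(BJ)/def2-SVP in the gas phase, in electronic energy, between the minima at the two ends of the path.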